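`O=[C:4]=[C:8](F)F.CC(=O)[C:2]#[CH:7]`

Two new bonds have to be made, C8-C2 and C4-C7, in `O=[C:4]=[C:8](F)F.CC(=O)[C:2]#[CH:7]>>CC(=O)[C:2]1=[CH:7][C:4](=O)[C:8]1(F)F`. No pair of bonded atoms comes apart. C8-C4 drops to a single bond, and C7-C2, drawn triple on the left, is drawn double on the right. C8 carries both fluorines on each side, C2 carries the acetyl group, and C4 keeps its oxygen. The product ring holds four atoms: C2, C7, C4 and C8.

The step drawn here, read from left to right, is a [2+2] cycloaddition of a ketene with an alkyne to a cyclobutenone.

Three things are open. How high is the saddle point between the ketene and the alkyne? How much energy separates the two sides? And how far do these numbers differ when the same structures are taken to other levels?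

The saddle point and the minima on both sides were optimised at B3LYP-D3(BJ)/def2-SVP, and each further level named below is a single point on those structures.

Unless the sentence names something else, read every energy as electronic energy at B3LYP-D3(BJ)/def2-SVP in the gas phase and every barrier as measured from the separated molecules. The step has a barrier of 4.1 kcal/mol in electronic energy above the separated molecules at B3LYP-D3(BJ)/def2-SVP in the gas phase. Between its two sides lies a reaction energy of -73.7 kcal/mol in electronic energy between the separate, relaxed molecules of the two sides at B3LYP-D3(BJ)/def2-SVP in the gas phase.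

What happens with the dispersion term taken away and the basis set left alone? At B3LYP-D3(BJ)/def2-SVP, in electronic energy, the D3(BJ) dispersion term lowers the barrier, counted from the separated molecules, by 5.1 kcal/mol. The step then shows a barrier of 9.2 kcal/mol in electronic energy above the separated molecules at B3LYP/def2-SVP//B3LYP-D3(BJ)/def2-SVP in the gas phase. Its two sides stand at a reaction energy of -69.0 kcal/mol in electronic energy between the separate, relaxed molecules of the two sides at B3LYP/def2-SVP//B3LYP-D3(BJ)/def2-SVP in the gas phase.

What comes of a change of basis set, with the dispersion term kept? The next level to try is B3LYP-D3(BJ)/6-31G(d). Here the calculation gives a barrier of 2.0 kcal/mol in electronic energy above the separated molecules at B3LYP-D3(BJ)/6-31G(d)//B3LYP-D3(BJ)/def2-SVP in the gas phase. Beside it stands a reaction energy of -75.7 kcal/mol in electronic energy between the separate, relaxed molecules of the two sides at B3LYP-D3(BJ)/6-31G(d)//B3LYP-D3(BJ)/def2-SVP in the gas phase. Going from B3LYP-D3(BJ)/def2-SVP to B3LYP-D3(BJ)/6-31G(d)//B3LYP-D3(BJ)/def2-SVP, in electronic energy in the gas phase, lowers the barrier, counted from the separated molecules, by 2.1 kcal/mol.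

And that same basis set with the dispersion term removed? The step comes out with a barrier of 7.0 kcal/mol in electronic energy above the separated molecules at B3LYP/6-31G(d)//B3LYP-D3(BJ)/def2-SVP in the gas phase. For the two sides there is a reaction energy of -71.1 kcal/mol in electronic energy between the separate, relaxed molecules of the two sides at B3LYP/6-31G(d)//B3LYP-D3(BJ)/def2-SVP in the gas phase. Going from B3LYP-D3(BJ)/def2-SVP to B3LYP/6-31G(d)//B3LYP-D3(BJ)/def2-SVP, in electronic energy in the gas phase, raises the barrier, counted from the separated molecules, by 2.9 kcal/mol.

What remains is another functional altogether, taken with two further basis sets. How does the saddle point between the ketene and the alkyne stand at ωB97X-D/6-311+G(d,p)? The step carries a barrier of 10.3 kcal/mol in electronic energy above the separated molecules at ωB97X-D/6-311+G(d,p)//B3LYP-D3(BJ)/def2-SVP in the gas phase. Its two sides show a reaction energy of -74.5 kcal/mol in electronic energy between the separate, relaxed molecules of the two sides at ωB97X-D/6-311+G(d,p)//B3LYP-D3(BJ)/def2-SVP in the gas phase. Going from B3LYP-D3(BJ)/def2-SVP to ωB97X-D/6-311+G(d,p)//B3LYP-D3(BJ)/def2-SVP, in electronic energy in the gas phase, raises the barrier, counted from the separated molecules, by 6.2 kcal/mol.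

The last question concerns ωB97X-D/def2-TZVP: what does it make of the same structures? They yield a barrier of 11.1 kcal/mol in electronic energy above the separated molecules at ωB97X-D/def2-TZVP//B3LYP-D3(BJ)/def2-SVP in the gas phase. The two sides come with a reaction energy of -72.9 kcal/mol in electronic energy between the separate, relaxed molecules of the two sides at ωB97X-D/def2-TZVP//B3LYP-D3(BJ)/def2-SVP in the gas phase. Going from B3LYP-D3(BJ)/def2-SVP to ωB97X-D/def2-TZVP//B3LYP-D3(BJ)/def2-SVP, in electronic energy in the gas phase, raises the barrier, counted from the separated molecules, by 7.0 kcal/mol.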